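Let us put on the board what the forecaster could see, and what not. It could see the two drawn structures, the list of bonds that change, the level and the medium. It saw no energy, no distance and no bond order of the calculation.

The reaction is `O=[C:3]1[C:5](O)=[CH:9]C[CH2:4]1>>O=[C:3]=[C:5](O)[CH:9]1C[CH2:4]1`. The reactant `O=[C:3]1[CH2:4]C[CH:9]=[C:5]1O` is a five-membered ring. C3 is the carbonyl carbon, C5 bears the hydroxyl group, and C4 is a ring methylene bonded to C3. Between reactant and product, C4-C3 breaks and C4-C9 forms. C4, C9 and the other methylene thereby make up a three-membered ring in the product `O=[C:3]=[C:5](O)[CH:9]1C[CH2:4]1`. C5-C3 rises to a double bond, and C5-C9 drops to a single bond. The reacting atoms C3, C5, C9 and C4 form a ring of four at the transition state.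

Now the forecast. The forecaster reasoned that the reactant holds a carbonyl group conjugated with the enol double bond. It reasoned that the product gives this up for a three-membered ring and a reactive cumulated unit, so the step should cost a good deal of energy. The forecaster judged a shift of an alkyl carbon over three atoms to be electronically disfavoured, so both partial bonds should be long at the saddle point. It expected the old bond to be the more stretched of the two and the new bond to be only partly made. The forecaster argued that the energy cost should push the transition state toward the product geometry, so the transition state was expected to be late. The hydroxyl group on C5 was thought to help somewhat, though the forecaster held that this would not make the step easy.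

We turn to geometry before energy. The calculation gives 1.99 Å for C4-C9 and 2.23 Å for C4-C3 at the transition state. For how far each bond has come we need a convention: by bond order is meant the Wiberg bond order in the IAO basis, by charge the IAO charge, at B3LYP-D3(BJ)/def2-SVP on the data set's geometries. At the saddle point the calculation gives a bond order of 0.49 for C4-C9 at the transition state and a bond order of 0.32 for C4-C3. The two bonds of the three-atom unit show a bond order of 1.43 for C5-C3 and a bond order of 1.22 for C5-C9. On the shares of change: C4-C9 stands at 51% of its change in bond order, and C4-C3 stands at 68% of its change in bond order. As a single figure, on average the two forming and breaking bonds stand at 59% of their change in bond order. For the charges the calculation gives C4 with a charge of -0.32 e and C3 with a charge of 0.33 e.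

Next we ask how high the saddle point stands. A word on convention: energies are given in electronic energy at B3LYP-D3/TZVP in the gas phase, unless something else is named, and a barrier is counted from the reactant as the data set optimised it on its own. The energies are the RGD1 data set's own, at B3LYP-D3/TZVP; the set assigned the saddle point to this reaction with a trained classifier and reports no path followed from it at a DFT level; bond orders and charges are ours, at B3LYP-D3(BJ)/def2-SVP on the data set's geometries. The calculation gives a barrier of 88.7 kcal/mol in electronic energy at B3LYP-D3/TZVP in the gas phase (above the reactant as the data set optimised it on its own). Between the two sides it gives a reaction energy of 47.0 kcal/mol in electronic energy at B3LYP-D3/TZVP in the gas phase (between the molecules of the two sides, each as the data set optimised it on its own). For the way back it gives a 41.7 kcal/mol reverse barrier in electronic energy at B3LYP-D3/TZVP in the gas phase (above the product as the data set optimised it on its own).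

Now we go down the board, item by item. On the new bond: the blind forecast of 2.10 Å for C4-C9 at the transition state came out 0.11 Å too long, which counts as a hit. On the old bond: the forecast of 2.30 Å for C4-C3 came out 0.07 Å too long, which counts as a hit. On the look of the saddle point: the blind forecast that the transition state would be late does not hold: the saddle point is central. On the height: the blind forecast of 62.0 kcal/mol for the barrier in electronic energy at B3LYP-D3/TZVP in the gas phase (above the reactant as the data set optimised it on its own) came out 26.7 kcal/mol too low.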